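I read the drawing: `c1(-n2nccc2)nc(O)c(cn1)C(=O)NCC1C[CH2:4]1.O=C1[N:8]([O:6])C(c2ccccc12)=O>>O=C(NC[C@H]1C[CH:4]1)c1cnc(-n2cccn2)nc1O.[OH:6][N:8]1C(c2ccccc2C1=O)=O`. The substrate carries a cyclopropane ring. C4 is a methylene carbon of that ring, and it bears H4. Another ring carbon bears a methylene link to an amide nitrogen. The partner is the phthalimide oxyl. O6 sits on N8, and N8 sits between two carbonyl groups. So C4-H4 breaks and H4-O6 forms. I commit to that.

This is a hydrogen atom transfer to the phthalimide N-oxyl radical.

The forecaster was given the structures, the bonds that change, the method and what was asked, but no number. The forecaster reasoned that the cyclopropane ring makes its outward carbon-hydrogen bonds unusually strong. The radical at C4 would gain no delocalisation from a neighbouring group. The forecaster thought the amide nitrogen and the far ring too remote to help. It judged the new bond to O6 comparatively weak, so the step should be clearly uphill. The barrier should exceed the reaction energy. An uphill step should have a late, product-like transition state. The forecaster reasoned that the hydrogen should sit closer to O6 than to C4. It expected C4-H4 stretched beyond its normal length and H4-O6 longer than a finished bond.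

Now I go to the transition state. The optimised structure has 1.14 Å for H4-O6 and 1.37 Å for C4-H4 at the saddle point. I set the two outer pictures beside it and find C4-H4 measuring 1.08 Å at the reactant end of the path and H4-O6 measuring 0.97 Å at the path's end. I check the neighbouring bond as well and find an N8-O6 separation of 1.25 Å at the path's reactant end, N8-O6 measuring 1.34 Å at the saddle point and N8-O6 measuring 1.36 Å at the product end of the path.

The blind forecast of 1.15 Å for H4-O6 in the transition structure lay 0.01 Å too long. For the breaking bond, the guess of 1.36 Å for C4-H4 came out 0.01 Å too short.

How high is the step? Gas-phase free energy (1 atm, 298 K, Grimme's treatment of low modes) is meant, counted from the complex of the two partners. The energies and structures are those of OrbMol v2 (a neural network potential). The potential mimics ωB97M-V with def2-TZVPD. The electronic energies were corrected by a small network trained on like steps at the potential's target DFT level. For this step I get an activation barrier of 28.1 kcal/mol. The blind guess of 24.0 kcal/mol for the barrier ended up 4.1 kcal/mol too low. The start is one located arrangement of the partners, in one conformer, which need not be the lowest.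

One question remains: where does the step finish? The calculation assigns it a 24.5 kcal/mol reaction energy, between the minima at either end, where the products stay together as one complex. The thermal terms come from the uncorrected potential.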